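`CC(=O)c1ccc([S@@:3](=O)[O:6][CH2:7][CH:8]=[CH2:1])cc1`

C1-S3 has to be made and C7-O6 has to be broken in `CC(=O)c1ccc([S@@:3](=O)[O:6][CH2:7][CH:8]=[CH2:1])cc1>>CC(=O)c1ccc([S@:3](=O)([CH2:1][CH:8]=[CH2:7])=[O:6])cc1`. The step drawn here, read from left to right, is a [2,3] rearrangement of an allyl sulfinate to an allyl sulfone.

In the reactant, S3 has three neighbours: a benzene ring that carries an acetyl group para to sulfur, an unlabelled oxygen drawn with a double bond, and O6 drawn with a single bond. O6 links S3 to the allyl chain. Within that chain, C7 is the methylene carbon bound to O6, C8 bears one hydrogen, and C1 is the terminal methylene carbon, joined to C8 by the double bond. C1 has no bond to oxygen or sulfur in the reactant.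

C1-S3 forms between that terminal carbon and sulfur. C7-O6 breaks, and O6-S3 rises to a double bond. C8-C7 rises to a double bond, and C1-C8 drops to a single bond. At the saddle point, the reacting atoms S3, O6, C7, C8 and C1 form a ring of five atoms.

The product has four neighbours on S3: the benzene ring, the unlabelled oxygen, O6 and C1. Both oxygens are drawn with double bonds to sulfur. C1 is now a methylene carbon between S3 and C8, and C7 is the terminal methylene carbon of the alkene. No formal charge is drawn on any atom of either structure.

As its zero a barrier has the reactant at its lowest located minimum; barriers are told in electronic energy, at B3LYP-D3(BJ)/def2-SVP; a solvent model enters by single points alone, on the geometries optimised in the gas phase. This step's barrier is 31.0 kcal/mol in a conductor-like polarizable continuum model of acetonitrile and 31.4 kcal/mol in the SMD (solvation model based on density) continuum model of acetonitrile; that makes a shift of +0.4 kcal/mol. Looking at all 96 counted steps of this class, the shift of the barrier has +0.5 kcal/mol as its median and +0.3 kcal/mol to +0.9 kcal/mol as the span of eight in ten; this step, itself counted, lies within that span. Where a further step of this class comes in, its barrier in the conductor-like model of acetonitrile plus 0.5 kcal/mol stands for the one in the SMD model of acetonitrile, in most cases within 0.4 kcal/mol (so far does the span reach from its median); the margin is on the shift alone, not on how true either model is; at 0.4 kcal/mol the margin is over half of the median's 0.5 kcal/mol: the rule says which way the barrier shifts rather than how far. On the present step 31.0 kcal/mol plus 0.5 kcal/mol comes out at 31.5 kcal/mol; computed in the SMD model of acetonitrile, the barrier is 31.4 kcal/mol, and that leaves 0.1 kcal/mol, inside the margin; with nothing added the gap would be 0.4 kcal/mol.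

How often such an estimate holds was counted on some computed cases of the class; for further cases it may hold less often.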